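`O=[S@:6]1[CH2:7][CH:8]=[CH:2][C@H:5](c2ccc(Br)cc2)[O:4]1`

How does this sulfur ring come apart, and how high is the barrier?

Two bonds have to break, C7-S6 and C5-O4, in the step drawn as `O=[S@:6]1[CH2:7][CH:8]=[CH:2][C@H:5](c2ccc(Br)cc2)[O:4]1>>O=[S:6]=[O:4].Brc1ccc(/[CH:5]=[CH:2]/[CH:8]=[CH2:7])cc1`. As drawn, from left to right, this step is a retro-hetero-Diels-Alder loss of sulfur dioxide from a sultine to a diene.

Read the reactant around its ring, which has six members. S6 carries the second oxygen and is bonded to O4 and to the methylene carbon C7. C7 is joined to C8, C8 is double-bonded to C2, and C2 is joined to C5, which bears the bromophenyl group and is bonded to O4. Now compare the products. C7-C8 rises to a double bond, C2-C5 rises to a double bond, and C8-C2 drops to a single bond. O4-S6 rises to a double bond in the sulfur dioxide.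

By bond order is meant the Wiberg bond order in the IAO basis, by charge the IAO charge, at B3LYP-D3(BJ)/def2-SVP. Two questions are open now. Which of the two breaking bonds has come further at the saddle point, and how much charge does O4 take on as C5-O4 stretches?

The ring starts with C7-S6 measuring 1.85 Å at the reactant end of the path and C5-O4 measuring 1.44 Å. The saddle point shows C7-S6 at 2.17 Å and C5-O4 at 1.97 Å at the transition state. The bond order of C7-S6 at the transition state, 0.51, is larger than that of C5-O4, 0.39. C7-S6 stands at 43% of its change in bond order at the transition state, and C5-O4 stands at 58% of its change in bond order. At the transition state, C7-S6 is less advanced than C5-O4. The two breaking bonds have made 50% of their change in bond order on average at the transition state, and the transition state is central. The computed path has a synchronicity of 0.85 at the transition state.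

For the charge, O4 carries -0.57 e on O4 at the reactant end of the path and -0.68 e on O4 at the transition state. Its partner C5 carries 0.07 e on C5 at the reactant end of the path and 0.02 e on C5 at the transition state.

How high is the pass, then, and where does the step end? Unless something else is named, an energy here is a free energy (harmonic, 1 M) at ωB97M-V/def2-TZVP on geometries from B3LYP-D3(BJ)/def2-SVP in the gas phase, and a barrier is counted from the minimum at the reactant end of the path. The calculation gives a 19.8 kcal/mol barrier in free energy (harmonic, 1 M) above the minimum at the reactant end of the path at ωB97M-V/def2-TZVP//B3LYP-D3(BJ)/def2-SVP in the gas phase. The step closes with a reaction energy in free energy (harmonic, 1 M) between the minima at the two ends of the path at ωB97M-V/def2-TZVP//B3LYP-D3(BJ)/def2-SVP in the gas phase that comes to -0.1 kcal/mol.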